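Two bonds have to change in `C[C:1](=[S:4])[O:2][c:5]1ccc(-c2ccccn2)cc1>>C[C:1]([S:4][c:5]1ccc(-c2ccccn2)cc1)=[O:2]`: C5-S4 forms and C5-O2 breaks. As drawn, from left to right, this step is a 1,3 shift of an aryl group from oxygen to sulfur in O-aryl thiono compounds.

What is the reactant? It is an ester of thioacetic acid in which the aryl group stands on oxygen. Its central carbon, C1, bears a methyl group, a double bond to S4 and a single bond to O2. S4 has C1 as its one neighbour, and O2 has two, C1 and C5.

What does the aryl group consist of? It is a benzene ring that carries a pyridine ring. Each of these rings has six atoms, and the pyridine ring has one nitrogen among them. C5 is the benzene carbon attached to O2, and both ring carbons next to it bear hydrogen. The benzene carbon opposite C5 holds the bond to the pyridine ring, and on the pyridine side that bond starts at the carbon next to the nitrogen.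

What is new in the product? S4 now links C1 to C5, and O2 is bound to C1 alone. O2-C1 rises to a double bond and C1-S4 drops to a single bond. The product is a thioester of acetic acid, with the aryl group on sulfur.

Electronic energies in the gas phase, barriers from the reactant at its lowest located minimum; both levels on geometries from B3LYP-D3(BJ)/def2-SVP. This step's barrier reads 41.2 kcal/mol at B3LYP-D3(BJ)/def2-SVP and 39.3 kcal/mol at B3LYP-D3(BJ)/def2-TZVP, a move by -1.9 kcal/mol. The moves of 253 steps computed alike in its class have the median -2.3 kcal/mol; eight of ten of those steps lie between -2.5 kcal/mol and -1.9 kcal/mol: this step lies at the upper edge of that span. To estimate the barrier at B3LYP-D3(BJ)/def2-TZVP of a next step computed alike, take its barrier at B3LYP-D3(BJ)/def2-SVP, add the median of the class and keep 0.4 kcal/mol as allowance; eight of ten or more of the counted steps lay inside. By themselves this step's two barriers differ by 1.9 kcal/mol; the median puts the sum at 38.9 kcal/mol, a distance of 0.4 kcal/mol: within the allowance. The 253 steps counted include this step.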